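On seeing `CC[C:3]#[N+:6][CH2-:4].CO[C:2]#[C:1]C>>CC[C:3]1=[N:6][CH2:4][C:2](OC)=[C:1]1C`, the forecaster thought of the left-hand molecule as a high-energy, reactive dipole. The step drawn here, read from left to right, is a 1,3-dipolar cycloaddition of a nitrile ylide to an alkyne. Partner A is `[CH2-:4][N+:6]#[C:3]CC`, which bears C3, C4 and N6, and partner B is `C[C:1]#[C:2]OC`, which bears C1 and C2. Two bonds must form, C3-C1 and C4-C2, and the product holds a five-membered ring made of C1, C2, C3, C4 and N6. In that ring C2 bears the methoxy group, C1 a methyl group and C3 an ethyl group.

The forecaster reasoned that C4 carried the bulk of the negative charge and, probably mistakenly, that it was the most nucleophilic site, which in such a nitrile ylide is usually the nitrile carbon, C3. On that premise, C3 was thought to be the more electrophilic end of partner A, given its attachment to the cationic nitrogen. The forecaster argued that the methoxy group would make C1 electron-rich and would leave C2 as the electron-poor end. The forecaster judged the drawn pairing of C4 with C2 and C3 with C1 to be electronically sensible. The supposed nucleophilic terminus should reach for the oxygen-bearing carbon, so C4-C2 was expected to be the shorter of the two forming bonds at the transition state, and C3-C1 was expected to stay longer. The forecaster reasoned that a high-energy dipole and a strongly exothermic ring closure should bring the transition state early. Both forming bonds would then still be long. The barrier would need a second line of thought. The forecaster expected a mediocre frontier-orbital match because both partners should be electron-rich. An alkyne should also react somewhat more reluctantly than the corresponding alkene. The forecaster concluded that the reactivity of the dipole and this mismatch would balance in the barrier.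

Turning to the calculation, the path has a single stage. The optimised saddle-point structure has a C3-C1 distance of 2.59 Å at the transition state. The forecast of 2.50 Å for C3-C1 is 0.09 Å shorter than the calculated value and counts as a hit. The other forming bond appears in the same structure as a C4-C2 distance of 2.40 Å. The forecast of 2.20 Å for C4-C2 is 0.20 Å shorter than the calculated value. In the finished ring these two bonds stand at a C3-C1 distance of 1.49 Å at the product end of the path and a C4-C2 distance of 1.51 Å.

How far have the bonds come at the saddle point? Bond orders are Wiberg bond orders in the IAO basis and charges are IAO charges, at B3LYP-D3(BJ)/def2-SVP. The structure carries a bond order of 0.16 for C3-C1 at the transition state and a bond order of 0.20 for C4-C2. The starting framework appears there with a bond order of 2.51 for C1-C2 and a bond order of 1.46 for C4-N6. Expressed as progress, C3-C1 has made 15% of its change in bond order, and C4-C2 has made 20% of its change in bond order. On average the two forming bonds stand at 17% of their change in bond order. The blind forecast that the transition state would be early holds: the saddle point is early.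

The separated partners can be described through their frontier orbitals. Partner A has the HOMO of partner A at -5.3 eV at B3LYP-D3(BJ)/def2-SVP and the LUMO of partner A at -0.1 eV at B3LYP-D3(BJ)/def2-SVP. Partner B has the HOMO of partner B at -6.2 eV at B3LYP-D3(BJ)/def2-SVP and the LUMO of partner B at 1.5 eV at B3LYP-D3(BJ)/def2-SVP. Across the two molecules, the gap from the HOMO of partner A to the LUMO of partner B at B3LYP-D3(BJ)/def2-SVP, 6.8 eV, is larger than the gap from the HOMO of partner B to the LUMO of partner A at B3LYP-D3(BJ)/def2-SVP, 6.1 eV. Charge moves between them on the way to the saddle point: partner A has given up 0.12 e of charge at the transition state, and partner B has taken up 0.12 e of charge at the transition state.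

The energies remain. For these, here the level is ωB97M-V/def2-TZVP//B3LYP-D3(BJ)/def2-SVP in the gas phase, energies are told in electronic energy and a barrier is measured from the separated molecules, save where something else is named. The step as a whole comes out with a reaction energy that comes to -105.1 kcal/mol in electronic energy between the separate, relaxed molecules of the two sides at ωB97M-V/def2-TZVP//B3LYP-D3(BJ)/def2-SVP in the gas phase. The climb to the saddle point is a barrier that comes to 9.7 kcal/mol in electronic energy above the separated molecules at ωB97M-V/def2-TZVP//B3LYP-D3(BJ)/def2-SVP in the gas phase. The blind forecast of 13.0 kcal/mol for the barrier in electronic energy above the separated molecules at ωB97M-V/def2-TZVP//B3LYP-D3(BJ)/def2-SVP in the gas phase lies 3.3 kcal/mol over the calculated value.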